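Let us start with what stands on the board: `C/N=[N+](\C)[N-]C(=O)C(F)(F)F` and `CCC[N-]/[N+](C)=N/C`, each facing `C#CCl`. We label the atoms on the trifluoroacetyl case: `C/[N:8]=[N+:5](\C)[N-:4]C(=O)C(F)(F)F.Cl[C:7]#[CH:1]>>C[N:8]1[N:5](C)[N:4](C(=O)C(F)(F)F)[CH:1]=[C:7]1Cl`. In both chains of three nitrogens, N8 and N5 each carry a methyl group. N4 has the formal negative charge and N5 the formal positive charge. On the other partner, C7 carries the chlorine and C1 carries a hydrogen. N8-C7 and N4-C1 are the two bonds that form, so a five-membered ring closes. One group changes, the group on N4: trifluoroacetyl in one member, propyl in the other. It stands directly on an atom that gains a bond.

The forecaster reasoned that the nitrogen chain would donate electrons into the triple bond. From the structures one would expect the propyl group to leave N4 strongly nucleophilic. The trifluoroacetyl group should drain negative charge from N4 into the carbonyl oxygen. The forecaster argued that this would stabilise the free reactant and weaken N4 where it must bond to C1. Some of that conjugation should also be lost on bonding, at a further cost. The forecaster expected the propyl member to have the lower barrier, and it guessed a size for that gap.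

Before any energy, one convention: energies are given in electronic energy at ωB97M-V/def2-TZVP//B3LYP-D3(BJ)/def2-SVP in the gas phase, unless something else is named, and a barrier is counted from the separated molecules. On the order of the two members, the blind forecast that the propyl member would have the lower barrier does not hold: the barrier in electronic energy above the separated molecules at ωB97M-V/def2-TZVP//B3LYP-D3(BJ)/def2-SVP in the gas phase for the trifluoroacetyl member, 12.5 kcal/mol, is lower than that for the propyl member, 16.7 kcal/mol. About the size of the gap: the blind forecast of 5.0 kcal/mol for the gap by which the propyl member would lie below the other, both barriers taken in electronic energy above the separated molecules at ωB97M-V/def2-TZVP//B3LYP-D3(BJ)/def2-SVP in the gas phase, came out 9.2 kcal/mol too large. Stated member against member, the barrier in electronic energy above the separated molecules at ωB97M-V/def2-TZVP//B3LYP-D3(BJ)/def2-SVP in the gas phase of the propyl member lies 4.2 kcal/mol above that of the trifluoroacetyl member.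

Now we take the saddle points. The varied group stands on N4. The bond to ask about next is N4-C1. The trifluoroacetyl member shows N4-C1 at 2.18 Å at the transition state of the trifluoroacetyl member, and the propyl member shows N4-C1 at 2.21 Å at the transition state of the propyl member. Within the trifluoroacetyl member, N8-C7 at the transition state of the trifluoroacetyl member, 2.17 Å, and N4-C1, 2.18 Å, are about the same. Within the propyl member, N4-C1 at the transition state of the propyl member, 2.21 Å, is longer than N8-C7, 2.16 Å.

We want bond orders now, and by bond order is meant the Wiberg bond order in the IAO basis, at B3LYP-D3(BJ)/def2-SVP. Setting the two members side by side, the two members are about the same in the N8-C7 distance, the share of its change in bond order that N8-C7 has made and the share of its change in bond order that N4-C1 has made, all at the transition state. N4-C1 and N8-C7 are about equally far along at the transition state of the trifluoroacetyl member, and N4-C1 and N8-C7 are about equally far along at the transition state of the propyl member. As for the place along the path, the transition state is early in both members.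

Then we go on to the end of the path, the closed ring, where the reaction energy in electronic energy between the separate, relaxed molecules of the two sides at ωB97M-V/def2-TZVP//B3LYP-D3(BJ)/def2-SVP in the gas phase for the propyl member, -58.7 kcal/mol, is higher than that for the trifluoroacetyl member, -66.9 kcal/mol. Last we look at the two barriers once again, and the barrier in electronic energy above the separated molecules at B3LYP-D3(BJ)/def2-SVP in the gas phase for the trifluoroacetyl member, 6.3 kcal/mol, is lower than that for the propyl member, 12.4 kcal/mol.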